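`CC[N:2](/[CH:5]=[N:9]/c1ccncc1)[C:7](C)=O`

In the reactant, N2 carries an ethyl group and an acetyl group, whose carbonyl carbon is C7. N2 is also bonded to C5, a carbon that bears one hydrogen, and C5 is joined by a double bond to N9. N9 carries a pyridine ring. That ring has six atoms, one of them a nitrogen that takes no part in the drawn change. The two nitrogens N2 and N9 are separated by C5 alone.

Which bonds have to change? The reaction as drawn is `CC[N:2](/[CH:5]=[N:9]/c1ccncc1)[C:7](C)=O>>CC/[N:2]=[CH:5]/[N:9](c1ccncc1)[C:7](C)=O`. C7-N9 forms and C7-N2 breaks, so the acetyl group passes from one nitrogen to the other. N2-C5 rises to a double bond, and C5-N9 drops to a single bond. The ethyl group stays on N2, and the pyridine ring stays on N9. As drawn, from left to right, this step is a 1,3-shift of an acyl group between the two nitrogens of an amidine.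

How high is the climb from this reactant to the saddle point? Unless something else is named, barriers are counted from the reactant at its lowest located minimum and given in electronic energy, in the gas phase, at ωB97M-V/def2-TZVP//B3LYP-D3(BJ)/def2-SVP. For the passage of the acetyl group between the two nitrogens, the calculation finds a 40.7 kcal/mol barrier in electronic energy above the reactant at its lowest located minimum at ωB97M-V/def2-TZVP//B3LYP-D3(BJ)/def2-SVP in the gas phase.

Where does that count begin? The reactant at its lowest located minimum is one starting point, and the minimum at the reactant end of the path is another. The same saddle point has a 37.9 kcal/mol barrier in electronic energy above the minimum at the reactant end of the path at ωB97M-V/def2-TZVP//B3LYP-D3(BJ)/def2-SVP in the gas phase.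

What becomes of the number when the structures stay and the level of theory changes? For this saddle point, level after level on the same structures (the saddle point and the minima on both sides, from B3LYP-D3(BJ)/def2-SVP), the barrier in electronic energy above the reactant at its lowest located minimum in the gas phase reads 38.8 kcal/mol at B3LYP-D3(BJ)/def2-SVP, 39.4 kcal/mol at B3LYP/6-31G(d), 40.6 kcal/mol at ωB97X-D/6-311+G(d,p), 40.5 kcal/mol at ωB97X-D/def2-TZVP and 40.7 kcal/mol at ωB97M-V/def2-TZVP.

How does each of these values stand against the level of the geometry itself? Here, going from B3LYP-D3(BJ)/def2-SVP to B3LYP/6-31G(d)//B3LYP-D3(BJ)/def2-SVP, in electronic energy in the gas phase, moves the barrier, counted from the reactant at its lowest located minimum, by 0.6 kcal/mol: the two values count as about the same. Next, going from B3LYP-D3(BJ)/def2-SVP to ωB97X-D/6-311+G(d,p)//B3LYP-D3(BJ)/def2-SVP, in electronic energy in the gas phase, raises the barrier, counted from the reactant at its lowest located minimum, by 1.8 kcal/mol. Finally, going from B3LYP-D3(BJ)/def2-SVP to ωB97X-D/def2-TZVP//B3LYP-D3(BJ)/def2-SVP, in electronic energy in the gas phase, raises the barrier, counted from the reactant at its lowest located minimum, by 1.7 kcal/mol.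

What does a surrounding medium do to the count? Two solvents enter, each through two continuum models. In the first solvent, the barrier, counted from the reactant at its lowest located minimum, falls by 1.4 kcal/mol on the way from the gas phase into a conductor-like polarizable continuum model of acetonitrile, at B3LYP-D3(BJ)/def2-SVP, in electronic energy. With the second model of that solvent, the barrier, counted from the reactant at its lowest located minimum, falls by 1.8 kcal/mol on the way from the gas phase into the SMD (solvation model based on density) continuum model of acetonitrile, at B3LYP-D3(BJ)/def2-SVP, in electronic energy. In the other solvent, the barrier, counted from the reactant at its lowest located minimum, moves by 0.6 kcal/mol on the way from the gas phase into a conductor-like polarizable continuum model of toluene, at B3LYP-D3(BJ)/def2-SVP, in electronic energy: the two values count as about the same. With its second model, the barrier, counted from the reactant at its lowest located minimum, falls by 1.3 kcal/mol on the way from the gas phase into the SMD (solvation model based on density) continuum model of toluene, at B3LYP-D3(BJ)/def2-SVP, in electronic energy.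

Where does the step lead? It ends at `CC/[N:2]=[CH:5]/[N:9]([C:7](C)=O)c1ccncc1`, with the acetyl group on N9 and the ethyl group on N2.

The step has a 7.6 kcal/mol reaction energy in electronic energy between the minima at the two ends of the path at B3LYP-D3(BJ)/def2-SVP in the gas phase.

The path shows a 6.5 kcal/mol reaction energy in electronic energy between the minima at the two ends of the path at ωB97M-V/def2-TZVP//B3LYP-D3(BJ)/def2-SVP in the gas phase.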